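In the reaction `N#C[C:4]#[C:6][CH2:5][B:2]1OCCO1.C[CH:1]=[O:8]>>C[C@H:1]([C:4](C#N)=[C:6]=[CH2:5])[O:8][B:2]1OCCO1`, two new bonds have to be made, C4-C1 and B2-O8, and one has to break, C5-B2. C4 carries the cyano group and is one end of the triple bond; C6 is the other end, and C5 is the methylene carbon between C6 and boron. C1 is the carbonyl carbon of the aldehyde and O8 is its oxygen. On the way to the product, C4-C6 drops from a triple to a double bond, C6-C5 rises to a double bond and O8-C1 drops to a single bond. As drawn, from left to right, this step is a propargylboration of an aldehyde, in which the far end of the triple bond takes the carbonyl carbon over a ring of six. The six atoms of that ring are C4, C6, C5, B2, O8 and C1.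

How high is the pass over this ring, and what exactly does its height mean? Which number belongs to which kind of energy, and how far do the numbers move with the level and with the medium? For the energies that follow, here the level is ωB97M-V/def2-TZVP//B3LYP-D3(BJ)/def2-SVP in the gas phase, energies are told in electronic energy and a barrier is measured from the separated molecules, save where something else is named. The calculation gives a barrier that comes to 9.5 kcal/mol in electronic energy above the separated molecules at ωB97M-V/def2-TZVP//B3LYP-D3(BJ)/def2-SVP in the gas phase. With zero-point energy included, the saddle point has a barrier that comes to 11.2 kcal/mol in electronic energy with zero-point energy above the separated molecules at ωB97M-V/def2-TZVP//B3LYP-D3(BJ)/def2-SVP in the gas phase. Enthalpy is the next kind of energy, and here the computed saddle point has a barrier that comes to 9.8 kcal/mol in enthalpy above the separated molecules at ωB97M-V/def2-TZVP//B3LYP-D3(BJ)/def2-SVP in the gas phase.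

The free energy of activation is the difference in Gibbs free energy between the saddle point and the starting molecules in their standard state. The harmonic treatment yields a barrier that comes to 26.6 kcal/mol in free energy (harmonic, 1 atm) above the separated molecules at ωB97M-V/def2-TZVP//B3LYP-D3(BJ)/def2-SVP in the gas phase. The treatment of the low modes is the next choice, and it yields a barrier that comes to 25.7 kcal/mol in free energy (low modes after Grimme, 1 atm) above the separated molecules at ωB97M-V/def2-TZVP//B3LYP-D3(BJ)/def2-SVP in the gas phase. The standard state is a further choice: the harmonic treatment then has a barrier that comes to 24.7 kcal/mol in free energy (harmonic, 1 M) above the separated molecules at ωB97M-V/def2-TZVP//B3LYP-D3(BJ)/def2-SVP in the gas phase, and the low-mode treatment has a barrier that comes to 23.8 kcal/mol in free energy (low modes after Grimme, 1 M) above the separated molecules at ωB97M-V/def2-TZVP//B3LYP-D3(BJ)/def2-SVP in the gas phase.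

What do other levels give for one and the same saddle point? On the geometries optimised at B3LYP-D3(BJ)/def2-SVP, the saddle point's and those of the minima on both sides, the barrier in electronic energy above the separated molecules in the gas phase comes to 4.1 kcal/mol at B3LYP-D3(BJ)/def2-SVP, 3.0 kcal/mol at M06-2X/6-31G(d), 5.3 kcal/mol at PBE0-D3(BJ)/def2-TZVP, 8.2 kcal/mol at ωB97X-D/def2-SVP and 9.5 kcal/mol at ωB97M-V/def2-TZVP.

What happens to the barrier in a continuum medium? For toluene, the barrier, counted from the separated molecules, rises by 2.8 kcal/mol on the way from the gas phase into the SMD (solvation model based on density) continuum model of toluene, at B3LYP-D3(BJ)/def2-SVP, in electronic energy. For acetonitrile, the barrier, counted from the separated molecules, rises by 4.1 kcal/mol on the way from the gas phase into the SMD (solvation model based on density) continuum model of acetonitrile, at B3LYP-D3(BJ)/def2-SVP, in electronic energy.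

Where does the step lead? The step has a reaction energy that comes to -30.3 kcal/mol in electronic energy between the minima at the two ends of the path at ωB97M-V/def2-TZVP//B3LYP-D3(BJ)/def2-SVP in the gas phase. The step also has a reaction energy that comes to -28.4 kcal/mol in electronic energy between the minima at the two ends of the path at B3LYP-D3(BJ)/def2-SVP in the gas phase.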